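How high is the barrier when a ruthenium hydride meets this ketone? We turn to the board and write the whole step out: `c1ccc([C@H](c2ccccn2)[C:6](c2ccccc2)=[O:1])cc1.[RuH2:4]<-1<-2(<-[P](CC[NH:3]2CC[P]1(C(C)C)C(C)C)(C(C)C)C(C)C)<-[C-]#[O+]>>c1ccc([C@H](c2ccccn2)[C@H:6](c2ccccc2)[O-:1])cc1.[RuH+:4]<-1<-2(<-[C-]#[O+])<-[NH:3](CC[P]1(C(C)C)C(C)C)CC[P]2(C(C)C)C(C)C`. The source of energies and coordinates is the neural network potential OrbMol v2. As the drawing has it, C6-H4 forms while Ru4-H4 breaks. In kind, the step is a hydride transfer from ruthenium to a carbonyl carbon, which gives an ion pair. At the start Ru4 bears carbon monoxide and an amine pincer with two diisopropylphosphino arms. We count two hydrides on the metal, and H4 is the one we follow. N3 carries H3, and the pincer closes rings through Ru4 at N3 and at each phosphorus. On the organic partner, C6 carries O1 and an aromatic ring, and its other neighbour carries two further aromatic rings, one of them with a nitrogen in it. In the end form C6 has become a stereocentre beside the one already present. The two molecules lie together as one complex at the start. This is a single step of the cycle, from a complex treated as already formed. Before we read any calculated value, we hear the forecaster out.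

The forecaster saw the drawing, the kind of step, the method and a note on the starting form, but no number. The forecaster judged that H4 probably sat opposite the other hydride, and that this strong mutual push left Ru4-H4 long and H4 eager to leave. It reasoned that the ketone could dock in the outer sphere, with O1 hydrogen-bonded to H3 on N3 while C6 lay by H4. It expected the carbon monoxide to stabilise the cationic metal fragment left behind (probably a mistake, as this π acceptor favours the neutral dihydride over the cation) while making the hydride somewhat less rich, which left the phosphines and the remaining hydride to carry the donation. It judged the carbonyl more electrophilic for its neighbouring carbon, yet bulky, with the isopropyl groups and aromatic rings crowding the approach while dispersion contact stabilised both the start and the saddle. It reasoned that separating charge in the gas phase was costly and that only the tight attraction between the alkoxide and the amine proton offset it, which put the ion pair uphill or near level and the saddle moderately late. With the hydrogen bond already formed in a bound start, it expected a modest barrier. It also expected H4 to be roughly midway in character at the saddle, with its new bond to carbon still well above a finished one.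

Now we open the calculation, and we begin with the atoms around H4. C6-H4 stands at 1.66 Å at the saddle point. For C6-H4 in the transition structure the guess stood at 1.62 Å, 0.04 Å too short. At the saddle point Ru4-H4 reads 1.78 Å. The forecast of 1.82 Å for Ru4-H4 in the transition state proved 0.04 Å too long. Next we look at the contact between the ketone oxygen and the amine. At the transition state O1···H3 reads 2.11 Å, and N3-H3 comes to 1.02 Å at the saddle point. Then we sketch the frame around these atoms. O1-C6 is 1.25 Å at the transition state. The angle Ru4-H4-C6 measures 141° in the transition structure, and at the transition state the angle N3-H3-O1 comes to 148°. Ru4-N3 reads 2.18 Å at the saddle. No bond lengths are given for the start and the end, as too few were checked. The step ends at an ion pair, in which O1 is held by H3 on N3. At the end H4 still bridges to Ru4, although the drawing gives no bond.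

OrbMol v2 was fitted to ωB97M-V/def2-TZVPD, and a small network trained at that level on similar steps corrected its electronic energies. With the geometry on the board, we go back to our opening question. Counting starts at the first minimum, with gas-phase electronic energy. The step demands a climb of 6.2 kcal/mol to the saddle point. One arrangement and conformer of the partners was followed, and a lower one is not ruled out. The guess of 12.0 kcal/mol for the barrier turned out 5.8 kcal/mol too high. End minus start is 0.8 kcal/mol, too little to call one the lower. Zero-point energy is left out of the electronic energies, and a hydrogen moves in this step.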